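`Cl[C:8]1=[CH:2]CC[CH:3]=[CH:4]1.CC(=O)[C:6]#[CH:5]`

Chlorine sits on C8 of `Cl[C:8]1=[CH:2]CC[CH:3]=[CH:4]1`, and C8 is bonded to C2, one of the two ring carbons that take up a new bond. The other such carbon, C3, is bonded to C4, which bears a hydrogen, and C2 and C3 each have a methylene group as a ring neighbour. In `CC(=O)[C:6]#[CH:5]` an acetyl group sits on C6, and C5, at the other end of the triple bond, bears a hydrogen.

The step as drawn is `Cl[C:8]1=[CH:2]CC[CH:3]=[CH:4]1.CC(=O)[C:6]#[CH:5]>>CC(=O)[C:6]1=[CH:5][C@H:2]2CC[C@@H:3]1[CH:4]=[C:8]2Cl`. The step drawn here, read from left to right, is a Diels-Alder reaction with an alkyne as the dienophile. Turning an acyl group about its bond to the alkyne carbon can give more than one saddle point, and only one of them is given here, so its barrier is not shown to be the lowest; in a check of twelve reactions of ester and ketone alkynes (b3lyp-d3bj with def2-svp, three starts each, one group turned) two or three were found, the next about as high as the lowest on ten.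

Reading the drawing from left to right, C2-C5 and C3-C6 form, and these two new bonds join the molecules. C2-C8 and C4-C3 drop to single bonds, C8-C4 rises to a double bond, and the triple bond C5-C6 becomes a double bond. At the transition state the reacting atoms form a ring of six atoms.

From these structures the forecaster reasoned that the conjugated ketone should lower the empty orbital of the alkyne. This alkyne should still be less reactive than the corresponding alkene. The chlorine on C8 should neither help nor hurt much. The forecaster assumed that the ring should spare the diene a conformational penalty. For the overall energy, the forecaster judged that two new sigma bonds at the cost of two pi bonds should make the step strongly exothermic, and that the bicyclic product should claw some of that back.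

The first question is how high the saddle point lies, and that needs a convention: here the level is ωB97M-V/def2-TZVP//B3LYP-D3(BJ)/def2-SVP in the gas phase, energies are told in electronic energy and a barrier is measured from the separated molecules, save where something else is named. The calculation arrives at a barrier that comes to 17.1 kcal/mol in electronic energy above the separated molecules at ωB97M-V/def2-TZVP//B3LYP-D3(BJ)/def2-SVP in the gas phase. On this climb, the blind forecast of 23.0 kcal/mol for the barrier in electronic energy above the separated molecules at ωB97M-V/def2-TZVP//B3LYP-D3(BJ)/def2-SVP in the gas phase turned out 5.9 kcal/mol too high.

A second count of the same saddle point yields a barrier that comes to 22.3 kcal/mol in electronic energy above the complex of the two partners at ωB97M-V/def2-TZVP//B3LYP-D3(BJ)/def2-SVP in the gas phase. The distance between the two zeros can be stated directly: counted from the complex of the two partners the barrier in electronic energy at B3LYP-D3(BJ)/def2-SVP in the gas phase is 7.6 kcal/mol higher than counted from the separated molecules. The depth of the complex is no sharp number here: in a double-zeta basis close partners borrow each other's basis functions, and that lowers both the complex and the transition state by a few kcal/mol against the separated molecules.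

The next thing to vary is the level of theory, while the geometries stay as they are.

Side by side, with the saddle point and the minima on both sides kept as optimised at B3LYP-D3(BJ)/def2-SVP, the barrier in electronic energy above the separated molecules in the gas phase comes to 8.3 kcal/mol at B3LYP-D3(BJ)/def2-SVP, 11.8 kcal/mol at B3LYP-D3(BJ)/def2-TZVP, 14.9 kcal/mol at M06-2X/6-311+G(d,p), 14.0 kcal/mol at ωB97X-D/def2-SVP and 17.1 kcal/mol at ωB97M-V/def2-TZVP. Taken one at a time, in electronic energy in the gas phase, the change from B3LYP-D3(BJ)/def2-SVP to B3LYP-D3(BJ)/def2-TZVP//B3LYP-D3(BJ)/def2-SVP raises the barrier, counted from the separated molecules, by 3.5 kcal/mol. For the second comparison, in electronic energy in the gas phase, the change from B3LYP-D3(BJ)/def2-SVP to M06-2X/6-311+G(d,p)//B3LYP-D3(BJ)/def2-SVP raises the barrier, counted from the separated molecules, by 6.6 kcal/mol. A third comparison completes the set: in electronic energy in the gas phase, the change from B3LYP-D3(BJ)/def2-SVP to ωB97X-D/def2-SVP//B3LYP-D3(BJ)/def2-SVP raises the barrier, counted from the separated molecules, by 5.7 kcal/mol.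

Solvent enters at the end of this survey. The barrier, counted from the separated molecules, moves by 0.3 kcal/mol on the way from the gas phase into a conductor-like polarizable continuum model of toluene, at B3LYP-D3(BJ)/def2-SVP, in electronic energy: the two values count as about the same. Next in the series, the barrier, counted from the separated molecules, moves by 0.5 kcal/mol on the way from the gas phase into a conductor-like polarizable continuum model of acetonitrile, at B3LYP-D3(BJ)/def2-SVP, in electronic energy: the two values count as about the same. Closing the series, the barrier, counted from the separated molecules, moves by 0.9 kcal/mol on the way from the gas phase into the SMD (solvation model based on density) continuum model of acetonitrile, at B3LYP-D3(BJ)/def2-SVP, in electronic energy: the two values count as about the same.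

The step leads on to the bicyclic product. The path ends with a -52.2 kcal/mol reaction energy in electronic energy between the minima at the two ends of the path at ωB97M-V/def2-TZVP//B3LYP-D3(BJ)/def2-SVP in the gas phase. The geometry's own level yields a -51.3 kcal/mol reaction energy in electronic energy between the minima at the two ends of the path at B3LYP-D3(BJ)/def2-SVP in the gas phase. The two sides also show a -57.4 kcal/mol reaction energy in electronic energy between the separate, relaxed molecules of the two sides at ωB97M-V/def2-TZVP//B3LYP-D3(BJ)/def2-SVP in the gas phase. The blind forecast of -40.0 kcal/mol for the reaction energy in electronic energy between the separate, relaxed molecules of the two sides at ωB97M-V/def2-TZVP//B3LYP-D3(BJ)/def2-SVP in the gas phase turned out 17.4 kcal/mol too high.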